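Two groups sit on one alkene carbon and none on the other in `[N-:7]=[N+:5]=[O:8].COC(=O)[C:4](CO)=[CH2:9]>>COC(=O)[C@@:4]1(CO)[N:7]=[N:5][O:8][CH2:9]1`. The step drawn here, read from left to right, is a 1,3-dipolar cycloaddition of nitrous oxide to an alkene. Take the alkene on its own to begin with. C4 carries a methyl ester, joined through its carbonyl carbon, and a hydroxymethyl group, and it has no hydrogen. Its double-bond partner C9 is a methylene end with two hydrogens and no other substituent. The nitrous oxide is a chain of three atoms, with N5 in the middle, N7 at one end and O8 at the other. As drawn, N7 bears a formal negative charge, N5 a formal positive charge and O8 no charge, and N5 has a double bond on each side. Two bonds form in this step. O8-C9 joins the oxygen of the nitrous oxide to the methylene carbon of the alkene, and N7-C4 joins the negatively charged nitrogen to the carbon that holds the ester and the hydroxymethyl group. The labels fix this orientation: oxygen bonds to the carbon with two hydrogens, nitrogen to the carbon with two groups. C9-C4 drops to a single bond, and O8-N5 drops to a single bond. N7-N5 is drawn as a double bond on both sides of the arrow. Neither the ester nor the hydroxymethyl group, hydroxyl included, appears among the bonds that change, and both stay on C4 as drawn. What is new in the product, `COC(=O)[C@:4]1(CO)[CH2:9][O:8][N:5]=[N:7]1`, is a five-membered ring of C4, N7, N5, O8 and C9, drawn with no formal charges. C4 now bears four substituents, none of them hydrogen, and is drawn as a stereocentre with one configuration, while C9 is a methylene between O8 and C4. Counted from the separated molecules; in this class two molecules meet at the saddle point; all at B3LYP-D3(BJ)/def2-SVP, geometries and harmonic frequencies too, as ideal gases at 298.15 K and 1 atm each. Added here are the changes in zero-point energy and thermal enthalpy and the entropy term, which is minus the temperature times the change in entropy. A correction of +11.9 kcal/mol leads from 23.1 kcal/mol in electronic energy to 35.0 kcal/mol in free energy. Two molecules become one unit at the saddle point, so free motion turns into vibration: the entropy term alone comes to +11.7 kcal/mol. 76 reactions of the class are counted: their median correction is +12.0 kcal/mol, and four of five run from +11.7 kcal/mol to +12.3 kcal/mol; here it lies inside that range. For a further reaction of the class: its electronic barrier plus 12.0 kcal/mol, margin 0.3 kcal/mol: enough in at least four of five counted reactions. This reaction's own sum, 35.1 kcal/mol, misses the computed 35.0 kcal/mol by 0.1 kcal/mol: inside the margin.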